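`C=[C:1](O)[O:6]/[N:7]=C/N`

A hydroxyl group and a methylene end sit on the reacting carbon C1 in the reaction as drawn, `C=[C:1](O)[O:6]/[N:7]=C/N>>C=[C:1](O)/[N+:7](=C\N)[O-:6]`. The class of this step gathers steps that start from one molecule, drawn from two public data sets and recomputed at one level, in each of which, as here, a carbon-nitrogen bond forms and a carbon-oxygen bond breaks. Of a structure only the changing bonds, and which of them have an atom in common, decide on membership; 10 non-hydrogen atoms is the largest member's size. The reactant `C=[C:1](O)[O:6]/[N:7]=C/N` is an open chain of seven non-hydrogen atoms and carries no formal charge. C1 is an alkene carbon, joined to its methylene end by a double bond and to the hydroxyl oxygen and O6 by single bonds. O6 bears no hydrogen and has two neighbours, C1 and N7, so it is the bridge between the two atoms that become bonded. N7 bears no hydrogen either: beyond its single bond to O6 it has a double bond to a carbon that carries one hydrogen and an amino group. Two bonds change in this step. The C1-N7 bond forms and the C1-O6 bond breaks, which transfers the unit of C1, methylene end and hydroxyl group from O6 to N7. The product `C=[C:1](O)/[N+:7]([O-:6])=C\N` is a nitrone: N7 now bears C1, O6 and the double bond to carbon, with a formal positive charge, while O6, bonded to N7 alone, bears a formal negative charge. C1 now bears no oxygen other than that of its hydroxyl group. The two barriers told here count from the minimum at the reactant end of the path; in this class one molecule passes through the saddle point; all at B3LYP-D3(BJ)/def2-SVP, geometries and harmonic frequencies too, as an ideal gas at 298.15 K and 1 atm. The Gibbs free energy of activation is the electronic barrier plus the changes in zero-point energy and thermal enthalpy, plus the entropy term, which is minus the temperature times the change in entropy. A correction of -1.7 kcal/mol leads from this step's barrier of 63.4 kcal/mol in electronic energy to 61.7 kcal/mol in free energy. Among 111 steps of this class the correction runs from -2.4 kcal/mol to -0.5 kcal/mol in four cases of five, with -1.6 kcal/mol as its median; the step told here lies inside that range. On a further step of the class take 1.6 kcal/mol off the electronic barrier and keep a margin of 1.1 kcal/mol: that held in at least four of five counted steps. Checked on this step itself: 61.8 kcal/mol from the rule, 61.7 kcal/mol from the calculation, a distance of 0.1 kcal/mol, inside the margin.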